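Start with the drawing, everyone: `COC[C@H:3](C)[OH:4].C[CH:9]=[O:8]>>COC[C:3](C)=[O:4].C[CH2:9][OH:8]`. What sits on the reacting atoms? C3 carries a methyl group, a methoxymethyl group, the hydroxyl oxygen O4 and the hydrogen H3, and H4 sits on O4. C9 carries a methyl group, one hydrogen of its own and the doubly bonded O8.

The step drawn here, read from left to right, is an uncatalysed transfer of two hydrogens from an alcohol to a carbonyl group.

Which bonds are involved? Two bonds break, H3-C3 and O4-H4, and two form, H3-C9 and H4-O8. C3-O4 rises to a double bond, and C9-O8 drops to a single bond. So how high is the saddle point on the way? Which kind of energy do you quote, and from where do you count?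

Let us fix the convention: the level is ωB97M-V/def2-TZVP//B3LYP-D3(BJ)/def2-SVP in the gas phase and the energies are given in electronic energy, unless something else is named; a barrier is counted from the separated molecules. Start from the bare electronic energy, where the calculation gives a barrier of 28.6 kcal/mol in electronic energy above the separated molecules at ωB97M-V/def2-TZVP//B3LYP-D3(BJ)/def2-SVP in the gas phase. Next on the ladder stands a barrier of 26.0 kcal/mol in electronic energy with zero-point energy above the separated molecules at ωB97M-V/def2-TZVP//B3LYP-D3(BJ)/def2-SVP in the gas phase.

What is an enthalpy of activation? It is the heat content of the saddle point minus that of the starting molecules, with vibrational, rotational and translational heat terms included on both sides. For this saddle point you find a barrier of 25.2 kcal/mol in enthalpy above the separated molecules at ωB97M-V/def2-TZVP//B3LYP-D3(BJ)/def2-SVP in the gas phase.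

Now turn to free energy, starting with a barrier of 37.9 kcal/mol in free energy (harmonic, 1 atm) above the separated molecules at ωB97M-V/def2-TZVP//B3LYP-D3(BJ)/def2-SVP in the gas phase. The treatment of the low modes then brings you to a barrier of 38.5 kcal/mol in free energy (low modes after Grimme, 1 atm) above the separated molecules at ωB97M-V/def2-TZVP//B3LYP-D3(BJ)/def2-SVP in the gas phase. And the standard state? The harmonic treatment offers a barrier of 36.0 kcal/mol in free energy (harmonic, 1 M) above the separated molecules at ωB97M-V/def2-TZVP//B3LYP-D3(BJ)/def2-SVP in the gas phase. With the low modes treated as before, you have a barrier of 36.7 kcal/mol in free energy (low modes after Grimme, 1 M) above the separated molecules at ωB97M-V/def2-TZVP//B3LYP-D3(BJ)/def2-SVP in the gas phase.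

Where else can the count begin? The two molecules can also start as a complex. From there the saddle point stands at a barrier of 32.8 kcal/mol in electronic energy above the complex of the two partners at ωB97M-V/def2-TZVP//B3LYP-D3(BJ)/def2-SVP in the gas phase. In free energy you read a barrier of 30.2 kcal/mol in free energy (low modes after Grimme, 1 atm) above the complex of the two partners at ωB97M-V/def2-TZVP//B3LYP-D3(BJ)/def2-SVP in the gas phase.

How far apart do the two zeros lie? Counted from the complex of the two partners the barrier in electronic energy at B3LYP-D3(BJ)/def2-SVP in the gas phase is 7.1 kcal/mol higher than counted from the separated molecules. One caution: in a basis of this size each partner borrows the other's basis functions once the two are close, which lowers the complex and the transition state by a few kcal/mol against the separated molecules (basis-set superposition).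

Where does the step lead?

The path ends with a reaction energy of -2.8 kcal/mol in electronic energy between the minima at the two ends of the path at ωB97M-V/def2-TZVP//B3LYP-D3(BJ)/def2-SVP in the gas phase.

You also find a reaction energy of -4.0 kcal/mol in electronic energy between the minima at the two ends of the path at B3LYP-D3(BJ)/def2-SVP in the gas phase.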